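`C[C:4]#[N+:6][O-:7].COC(=O)[C:5]#[C:9]C(F)(F)F`

I start with the ring. At the saddle point the reacting atoms form a ring of five: C4, N6, O7, C9, C5. I trace where each atom comes from. Three belong to `C[C:4]#[N+:6][O-:7]`: C4 bears a methyl group, N6 is drawn with a positive formal charge, O7 with a negative one. Two belong to `COC(=O)[C:5]#[C:9]C(F)(F)F`: C5 bears the ester group, C9 bears the trifluoromethyl group.

Now the bonds. C4-C5 forms. O7-C9 forms. That is two new bonds, one at each end of the three-atom chain. The product is `COC(=O)[c:5]1[c:4](C)[n:6][o:7][c:9]1C(F)(F)F`. I check the placement of the groups in it. The methyl carbon C4 stands next to the ester carbon C5. The oxygen O7 stands next to the trifluoromethyl carbon C9. Good, the map is closed.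

The structures tell me which bonds change. They carry no energy. How high is the saddle point above the two free molecules? How much does that height depend on the level at which I ask? And what does the ring closure give back? I fix the convention before I take any energy: barriers are counted from the separated molecules; unless something else is named they are given in electronic energy, in the gas phase, at B3LYP-D3(BJ)/def2-SVP. That level is also the one at which the saddle point and the minima on both sides were optimised. Every other level is a single point on those structures.

I take the geometry's own level as the reference. For the reaction as a whole the calculation finds a reaction energy in electronic energy between the separate, relaxed molecules of the two sides at B3LYP-D3(BJ)/def2-SVP in the gas phase that comes to -87.4 kcal/mol. Now the barrier, one basis set after another: keeping the structures of the saddle point and of the minima on both sides as B3LYP-D3(BJ)/def2-SVP gave them, the barrier in electronic energy above the separated molecules in the gas phase is 5.0 kcal/mol at B3LYP-D3(BJ)/def2-SVP, 3.8 kcal/mol at B3LYP-D3(BJ)/6-31G(d) and 8.0 kcal/mol at B3LYP-D3(BJ)/def2-TZVP.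

I want each shift against the reference. The Pople basis comes next: in electronic energy in the gas phase, the change from B3LYP-D3(BJ)/def2-SVP to B3LYP-D3(BJ)/6-31G(d)//B3LYP-D3(BJ)/def2-SVP lowers the barrier, counted from the separated molecules, by 1.2 kcal/mol. On the same structures this level has a reaction energy in electronic energy between the separate, relaxed molecules of the two sides at B3LYP-D3(BJ)/6-31G(d)//B3LYP-D3(BJ)/def2-SVP in the gas phase that comes to -90.7 kcal/mol.

Then the triple-zeta basis. Its single points yield a reaction energy in electronic energy between the separate, relaxed molecules of the two sides at B3LYP-D3(BJ)/def2-TZVP//B3LYP-D3(BJ)/def2-SVP in the gas phase that comes to -80.4 kcal/mol. As for the barrier, in electronic energy in the gas phase, the change from B3LYP-D3(BJ)/def2-SVP to B3LYP-D3(BJ)/def2-TZVP//B3LYP-D3(BJ)/def2-SVP raises the barrier, counted from the separated molecules, by 3.0 kcal/mol.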